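`[BH3-:5][NH3+:4].C[C:9](C)=[N:7]c1ccc(C#N)cc1`

H4-N7 forms, H5-C9 forms, H4-N4 breaks, B5-H5 breaks: those are the four bonds you can read off this reaction as drawn, `[BH3-:5][NH3+:4].C[C:9](C)=[N:7]c1ccc(C#N)cc1>>[BH2:5][NH2:4].C[CH:9](C)[NH:7]c1ccc(C#N)cc1`. As drawn, from left to right, this step is a transfer of two hydrogens from an amine borane to an imine.

What are the two molecules? On the left stands the amine borane, `[BH3-:5][NH3+:4]`. B5 and N4 are joined by one bond, each of the two atoms carries three hydrogens, and the drawing gives B5 a formal negative charge and N4 a formal positive charge. How many of those six hydrogens take part? Two of them, H4 on N4 and H5 on B5; the other two on each atom remain bonded there. The partner is the imine, `C[C:9](C)=[N:7]c1ccc(C#N)cc1`. Where is its reacting double bond? Between C9 and N7. C9 bears two methyl groups. N7 bears a six-membered benzene ring, and that ring carries a cyano group on the carbon opposite the one bonded to N7. Neither C9 nor N7 carries a hydrogen at the start.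

Where does each hydrogen go? H4, taken from nitrogen N4, goes to the other nitrogen, N7. H5, taken from boron B5, goes to carbon C9. And what is new in the products? C9-N7 drops to a single bond. In the amine `C[CH:9](C)[NH:7]c1ccc(C#N)cc1`, N7 bears the former H4 beside its ring and C9, and C9 bears the former H5 beside its two methyl groups. The other product, `[BH2:5][NH2:4]`, is drawn neutral, with two hydrogens each on B5 and N4.

Both barriers are electronic energies in the gas phase, counted from the separated molecules, on geometries from B3LYP-D3(BJ)/def2-SVP. At B3LYP/def2-SVP this step's barrier is 13.6 kcal/mol, at B3LYP-D3(BJ)/def2-SVP 6.2 kcal/mol: a move by -7.4 kcal/mol. Among the 52 steps of its class computed alike the median move is -7.4 kcal/mol; between -8.0 kcal/mol and -6.5 kcal/mol lie eight of ten: this step lies inside that span. Add the class's median to a barrier at B3LYP/def2-SVP: in eight of ten or more of these steps the sum lay within 0.9 kcal/mol of the barrier at B3LYP-D3(BJ)/def2-SVP; on a next step of the class allow for as much. For this step too the sum came within the allowance: 6.2 kcal/mol, 0.0 kcal/mol from its barrier at B3LYP-D3(BJ)/def2-SVP; taken as it is, the barrier at B3LYP/def2-SVP misses that at B3LYP-D3(BJ)/def2-SVP by 7.4 kcal/mol; this step is itself among the 52 steps counted. This step's barrier is better taken from ωB97M-V/def2-TZVP, which on the same geometries gives 14.7 kcal/mol.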